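`O[CH:2]=[O:3].C/[N:7]=[N:9]/C`

Student: If a paper quotes a barrier for formic acid adding across the double bond of azomethane, how far does that number depend on the level that is named with it?

Tutor: Begin with the ring of atoms in which the bonds change. At the saddle point the reacting atoms C2, O3, N9 and N7 form a ring of four atoms. The carbonyl compound is `O[CH:2]=[O:3]` and its partner is `C/[N:7]=[N:9]/C`. C2 carries the hydroxyl group and is doubly bonded to O3. N7 and N9 each carry one methyl group and are doubly bonded to each other. In the product `C[N:7]1[N:9](C)[O:3][CH:2]1O` two new bonds are drawn: N7-C2 forms and N9-O3 forms. C2-O3 drops to a single bond, and so does N9-N7. The whole step reads `O[CH:2]=[O:3].C/[N:7]=[N:9]/C>>C[N:7]1[N:9](C)[O:3][CH:2]1O`.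

The saddle point and the minima on both sides of it were optimised at B3LYP-D3(BJ)/def2-SVP, and every other level is a single point on those geometries. Two questions are open. What barrier does each level give for this step? How large is the shift against the geometry's own level?

A convention comes before any energy: energies are given in electronic energy at B3LYP-D3(BJ)/def2-SVP in the gas phase, unless something else is named, and a barrier is counted from the separated molecules. For the closing of this ring, on the geometries optimised at B3LYP-D3(BJ)/def2-SVP, the saddle point's and those of the minima on both sides, the barrier in electronic energy above the separated molecules in the gas phase comes to 63.7 kcal/mol at B3LYP-D3(BJ)/def2-SVP, 70.7 kcal/mol at M06-2X/def2-TZVP and 68.5 kcal/mol at ωB97M-V/def2-TZVP.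

Now the shifts, in the same order of levels. For the one single-point level, in electronic energy in the gas phase, the change from B3LYP-D3(BJ)/def2-SVP to M06-2X/def2-TZVP//B3LYP-D3(BJ)/def2-SVP raises the barrier, counted from the separated molecules, by 7.0 kcal/mol. For the other, in electronic energy in the gas phase, the change from B3LYP-D3(BJ)/def2-SVP to ωB97M-V/def2-TZVP//B3LYP-D3(BJ)/def2-SVP raises the barrier, counted from the separated molecules, by 4.8 kcal/mol.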